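`C[C@@H](c1ccc([N+](=O)[O-])cc1)[CH:1]=[O+:2][BH3-:4]`

C1 of the reactant carries one hydrogen and a neighbouring stereogenic carbon, and it is joined to O2 by a double bond. That neighbouring carbon carries a methyl group, a hydrogen and a benzene ring, and the ring bears a nitro group in the para position. The ring is joined to C1 through the neighbouring carbon alone. O2 carries a formal positive charge and is bonded to B4, which carries a formal negative charge and three hydrogens, H4 among them.

What does the step look like from end to end? The labelled reaction is `C[C@@H](c1ccc([N+](=O)[O-])cc1)[CH:1]=[O+:2][BH3-:4]>>C[C@@H](c1ccc([N+](=O)[O-])cc1)[CH2:1][O:2][BH2:4]`.

As drawn, from left to right, this step is a hydride shift from boron to carbon in the Lewis adduct of a borane and a carbonyl compound.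

Which bonds form and which break? One bond forms, H4-C1, and one bond breaks, B4-H4. B4 and C1 are each bonded to O2 and are not bonded to each other, so H4 passes between two atoms that share the neighbour O2. Of the three hydrogens on B4, H4 is the one that changes its partner, and the other two stay on B4. C1 ends up with two hydrogens, the former H4 and the one it already had, and it keeps its bond to the neighbouring stereogenic carbon.

What becomes of the bonds around O2? C1-O2 drops to a single bond. B4-O2 is drawn single on both sides, and O2 stays bonded to C1 and to B4. The formal charges on O2 and B4 are absent from the product, where B4 has three bonds, one to O2 and two to hydrogen. The charges drawn within the nitro group stay as they are.

What stays untouched? The stereogenic carbon has the same configuration as drawn at both ends. The methyl group, the benzene ring and the nitro group appear unchanged in the product, and none of their bonds forms or breaks.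

Where between these two ends does the saddle point lie, and where does that place this step among its like? A path was followed from the saddle point down to both ends, with the reactant at one end and the product at the other.

At B3LYP-D3(BJ)/def2-SVP in the gas phase: electronic energies, counted from the minimum at the reactant end of the path; a bond's progress is the share made of its change in Wiberg bond order between the path's two ends. 15.2 kcal/mol is the barrier, -39.9 kcal/mol the reaction energy. At the saddle point H4-C1 measures 2.14 Å (bond order 0.05) and B4-H4 measures 1.24 Å (bond order 0.90). The 238 steps of its class, computed alike, have a median of 9% for how far the two forming and breaking bonds have come at the saddle point, and eight of ten lie between 5% and 13%; here it is 4% on the mean: this step lies at the lower edge of that span, within a point of its end. Halved at the median of their reaction energies, -37.7 kcal/mol, these steps show a median of 11% at the saddle points of the more downhill half and of 8% in the other half: 3 points apart, the more downhill half the further along, but step by step the tie is weak (a correlation of -0.25 between reaction energy and progress; short of -0.50): in this class the two halves do not part clearly; this step is of the more downhill half. Three classes, computed alike and ordered by their median reaction energies, each with that median and, behind it, the median of how far the bonds have come at its saddle points: this step's own class, 238 steps: -37.7 kcal/mol, 9%; 195 steps of the kind a rearrangement of an isocyanide to a nitrile: -19.3 kcal/mol, 61%; 51 steps of the kind a ring opening of an aziridine to an azomethine ylide: -1.2 kcal/mol, 58%. Within 4 points of the median of this step's class: there lie eight of ten or more of its steps, and so much a next step of the class has to allow for. At the more reliable ωB97M-V/def2-TZVP the median reaction energy for the ring opening of an aziridine to an azomethine ylide would be about +7 kcal/mol in place of -1.2 kcal/mol, so over half of the steps counted for it are uphill, not downhill.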